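`[CH2:2]=[N+:5]=[N-:4].COC(=O)[C:6]1=[CH:7]C(=O)C=CC1=O`

Two bonds have to be made: C2-C6 forms, and N4-C7 forms. Nothing is broken outright. I write the partners down. One is `[CH2:2]=[N+:5]=[N-:4]`, a chain of three atoms with C2 at one end and N4 at the other, N5 between them. The other is `COC(=O)[C:6]1=[CH:7]C(=O)C=CC1=O`, a six-membered ring with two ketone groups, where C6 bears the methyl ester group and C7 bears a hydrogen.

I commit to the connectivity. C2 goes to C6. N4 goes to C7. C6-C7 drops to a single bond. C2-N5 drops to a single bond. The product is `COC(=O)[C@@:6]12C(=O)C=CC(=O)[C@@H:7]1[N:4]=[N:5][CH2:2]2`, in which a new ring shares two atoms with the old one. At the saddle point the reacting atoms C2, N5, N4, C7 and C6 form a ring of five atoms.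

Now I need energies, and I fix my convention: unless something else is named, an energy here is an electronic energy at B3LYP-D3(BJ)/def2-SVP in the gas phase, and a barrier is counted from the separated molecules. The saddle point and the minima on both sides were optimised at that level; every other level is a single point on those structures.

What is open? How high is the barrier at the geometry's own level? What does each other level do to it?

I take the shifts before the barriers, level by level. I start with the pair that shares a name: set against B3LYP-D3(BJ)/def2-SVP, M06-2X/6-311+G(d,p)//B3LYP-D3(BJ)/def2-SVP raises the barrier, counted from the separated molecules, by 1.6 kcal/mol, both in electronic energy in the gas phase. Next its partner with the other basis set: set against B3LYP-D3(BJ)/def2-SVP, M06-2X/def2-TZVP//B3LYP-D3(BJ)/def2-SVP raises the barrier, counted from the separated molecules, by 4.5 kcal/mol, both in electronic energy in the gas phase. I go on to the third: set against B3LYP-D3(BJ)/def2-SVP, PBE0-D3(BJ)/def2-TZVP//B3LYP-D3(BJ)/def2-SVP moves the barrier, counted from the separated molecules, by 0.4 kcal/mol, which counts as about the same, both in electronic energy in the gas phase. Then the fourth: set against B3LYP-D3(BJ)/def2-SVP, ωB97X-D/6-311+G(d,p)//B3LYP-D3(BJ)/def2-SVP raises the barrier, counted from the separated molecules, by 3.0 kcal/mol, both in electronic energy in the gas phase.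

The shifts are down. Now the barriers themselves, in the same order of levels: with the saddle point and the minima on both sides kept as optimised at B3LYP-D3(BJ)/def2-SVP, the barrier in electronic energy above the separated molecules in the gas phase comes to 3.4 kcal/mol at B3LYP-D3(BJ)/def2-SVP, 5.0 kcal/mol at M06-2X/6-311+G(d,p), 7.8 kcal/mol at M06-2X/def2-TZVP, 3.8 kcal/mol at PBE0-D3(BJ)/def2-TZVP and 6.4 kcal/mol at ωB97X-D/6-311+G(d,p).

What remains is the other side of the step. How does the product stand against the separate reactants? For the geometry's own level the calculation finds a reaction energy of -29.2 kcal/mol in electronic energy between the separate, relaxed molecules of the two sides at B3LYP-D3(BJ)/def2-SVP in the gas phase. The second entry is a reaction energy of -34.8 kcal/mol in electronic energy between the separate, relaxed molecules of the two sides at M06-2X/6-311+G(d,p)//B3LYP-D3(BJ)/def2-SVP in the gas phase. With the other basis set I note a reaction energy of -31.0 kcal/mol in electronic energy between the separate, relaxed molecules of the two sides at M06-2X/def2-TZVP//B3LYP-D3(BJ)/def2-SVP in the gas phase. After that comes a reaction energy of -34.6 kcal/mol in electronic energy between the separate, relaxed molecules of the two sides at PBE0-D3(BJ)/def2-TZVP//B3LYP-D3(BJ)/def2-SVP in the gas phase. I close the row with a reaction energy of -35.4 kcal/mol in electronic energy between the separate, relaxed molecules of the two sides at ωB97X-D/6-311+G(d,p)//B3LYP-D3(BJ)/def2-SVP in the gas phase.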